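`N#Cc1ccc([C:5]2=[C:2](C(F)(F)F)[CH2:6][O:3][C:7](=O)[CH2:9]2)cc1`

On the carbon-carbon double bond of the ring stand the two substituents of this case: C5 carries a phenyl ring with a cyano group at its para position, and C2 carries a trifluoromethyl group. Each of these two ring carbons has a methylene carbon as its other ring neighbour, C9 beside C5 and C6 beside C2. The reactant, `N#Cc1ccc(C2=C(C(F)(F)F)COC(=O)C2)cc1`, is a six-membered cyclic ester. Its labelled form, `N#Cc1ccc([C:5]2=[C:2](C(F)(F)F)[CH2:6][O:3][C:7](=O)[CH2:9]2)cc1`, gives the ring atom by atom. Starting at C5, the ring runs through C2, the methylene carbon C6, the ring oxygen O3 and the carbonyl carbon C7, and returns to C5 by way of the methylene carbon C9. C7 also bears the exocyclic carbonyl oxygen, which carries no label. The ring has no other substituents. The whole change, as drawn, is `N#Cc1ccc([C:5]2=[C:2](C(F)(F)F)[CH2:6][O:3][C:7](=O)[CH2:9]2)cc1>>N#Cc1ccc([C:5]([C:2](C(F)(F)F)=[CH2:6])=[CH2:9])cc1.O=[C:7]=[O:3]`. Two bonds of the ring break: C9-C7 breaks and C6-O3 breaks. In the same step, C9-C5 rises to a double bond, C2-C6 rises to a double bond, O3-C7 rises to a double bond, and C5-C2 drops to a single bond. The ring thus opens into two molecules. C7 leaves with O3 and the carbonyl oxygen as carbon dioxide, `O=C=O`. The four carbons C9, C5, C2 and C6 make up the chain of the diene `[CH2:9]=[C:5]([C:2](=[CH2:6])C(F)(F)F)c1ccc(C#N)cc1`, in which C9 and C6 are the two methylene ends and keep their two hydrogens each. The phenyl ring stays on C5 with its cyano group still at the para position, and the trifluoromethyl group stays on C2. Both substituents therefore stand on the two inner carbons of the diene, on neighbouring atoms, as they did in the ring.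

This reaction's class has a card, which rests on 38 reactions of our own computing; each is, as drawn, a retro-hetero-Diels-Alder loss of carbon dioxide from a 3,6-dihydro-2-pyranone to a diene, and has a path that joins its two ends; all of them start from a 3,6-dihydro-2-pyranone with groups at positions 4 and 5, and have an aryl or hetaryl group as their varied group. At ωB97M-V/def2-TZVP//B3LYP-D3(BJ)/def2-SVP in the gas phase, all energies are electronic; a barrier counts from the minimum at the reactant end of the path. From 43.0 kcal/mol to 48.5 kcal/mol run the middle eight tenths of the card's barriers; the median of all is 44.5 kcal/mol. The card's test on itself: each member is left out in turn and given the median of the others; the mean absolute error is 1.7 kcal/mol, and 71% of the estimates lie within two kcal/mol. The card's estimate for this reaction, made without it, comes to 44.6 kcal/mol. Computed for this reaction itself, the barrier is 43.8 kcal/mol. This barrier lies inside the span in which eight of ten of the card's barriers lie. At 0.8 kcal/mol too high, the estimate's miss is smaller than the card's mean error of 1.7 kcal/mol. At the saddle point, C9-C7 measures 1.70 Å to 1.78 Å in eight of ten of the card's reactions, 1.75 Å by the card's estimate and 1.77 Å in the calculation; C6-O3 measures 2.17 Å to 2.25 Å in eight of ten of the card's reactions, 2.22 Å by the card's estimate and 2.18 Å in the calculation. The saddle point is central, judged by how far the bond changes have come.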